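`[CoH:4]<-1(<-[C-]#[O+])(<-[CH2:2]=[CH:5]1Cn1c(nnc1C)SCC(Nc1ccc(cc1)C(C)C)=O)(<-[C-]#[O+])<-[P:1](C)(C)C`

Hydride H4 and the alkene C2-C5 sit next to cobalt Co4 in this hydride alkene complex, and C5 bears a methylene link to a triazole ring, which holds a methyl group and a sulfur-linked anilide side chain with an isopropyl group at its end: `[CoH:4]<-1(<-[C-]#[O+])(<-[CH2:2]=[CH:5]1Cn1c(nnc1C)SCC(Nc1ccc(cc1)C(C)C)=O)(<-[C-]#[O+])<-[P:1](C)(C)C>>[Co:4]([C@@H:5]([CH3:2])Cn1c(C)nnc1SCC(=O)Nc1ccc(C(C)C)cc1)(<-[C-]#[O+])(<-[C-]#[O+])<-[P:1](C)(C)C`

In the starting complex Co4 holds trimethylphosphine and two carbon monoxide ligands. The step is an insertion of an alkene into a cobalt-hydrogen bond that gives the branched alkyl. Arrows mark ligand atoms that lend electrons to the metal, and neighbouring carbons with arrows are held side-on as one unit. The neural network potential OrbMol v2 gave both geometries and energies; OrbMol v2 imitates ωB97M-V/def2-TZVPD, and a small network taught at this level on similar steps corrected energies and geometries alike. All three points were treated as singlets.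

The forecaster was given the structures, the type of step, the method and a remark on the start, but no number. The forecaster judged the metal a saturated centre with H4 opposite P1 and the alkene in the plane of the carbonyls, and it reasoned that the alkene had first to turn about its bond to Co4, a motion that cost part of the barrier and probably merged with the hydrogen transfer. It reasoned that the strong donor P1 enriched the hydride and loosened Co4-H4, while the carbonyls drew back-donation away from the alkene and left it free to slip. It expected hydrogen to reach the terminal carbon C2 with C5 staying on cobalt, which placed a secondary alkyl with a bulky side chain on the metal and added some steric cost late in the step. The forecaster judged the product an electron-poor alkyl that gave up the alkene hold for only a weak metal-carbon bond, and it therefore expected a mildly uphill step. It reasoned that a hydrogen of the new methyl group could lean back towards cobalt, and that a ring nitrogen or the side-chain sulfur might fill the open site and limit the penalty. It expected a tight saddle point resembling an agostic contact, with Co4-H4 only slightly stretched and the new bond from C2 to H4 still long but clearly formed. The forecaster settled on a modest barrier.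

The triazole ring and the anilide side chain stay unchanged in the drawing, and C5 stays on Co4. C2-H4 forms, and Co4-H4 and Co4-C2 pass into an agostic contact. At the end H4 and C2 are held by Co4 in an agostic contact, which the drawing does not show. On Co4, P1 starts opposite H4, and at the end it stands beside H4. The alkene starts turned across the bond from Co4 to H4 and has not fully lined up at the saddle point. At the saddle point C2-H4 is 1.63 Å, in the product form 1.16 Å. For C2-H4 in the transition state the forecast came to 1.66 Å, 0.03 Å too long. In the reactant form Co4-H4 is 1.46 Å, at the saddle point 1.49 Å, in the product form 1.74 Å. For Co4-H4 in the transition structure the guess came to 1.52 Å, 0.03 Å too long. Co4-C2 passes from 2.06 Å through 2.09 Å at the transition state to 2.20 Å. C5-C2 is 1.41 Å in the transition structure, against 1.40 Å in the reactant form and 1.50 Å in the product form. Co4-C5 goes from 2.05 Å in the transition structure to 1.95 Å in the product form. The angle C5-Co4-H4 measures 87° at the saddle, and the angle Co4-H4-C2 is 84° at the transition state.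

Barriers are counted from the first minimum, in gas-phase electronic energy. This step has an activation barrier of 11.2 kcal/mol. A single initial conformer stands behind the barrier. For the barrier the guess was 11.5 kcal/mol, 0.3 kcal/mol too high. The end lies 2.4 kcal/mol above the start, leaving 8.8 kcal/mol for the reverse step. On end minus start the forecaster said 4.0 kcal/mol, which is 1.6 kcal/mol too high. Electronic energies include no zero-point energy, and a hydrogen moves in this step. Forms with the ligands rearranged were not computed, and no other reactive group of the molecule was examined. Which carbon ends on cobalt was set by the drawing and not found by the calculation.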